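On seeing `O(c1ccc(cc1)/C=C1\S/C(N(C1=O)C)=N\C[CH:2]=[CH2:4])C.C1CCCCC1[C:7]#[N+:3][O-:1]>>S1/C(=N\C[C@@H:2]2[CH2:4][C:7](=[N:3][O:1]2)C2CCCCC2)N(C(=O)/C1=C/c1ccc(OC)cc1)C`, the forecaster thought of a high-energy dipole adding to an essentially unactivated alkene. Read left to right, the step is a cycloaddition of a nitrile oxide to a terminal alkene. The substrate carries an allyl group on the imine nitrogen; C4 is its terminal methylene and C2 is the inner alkene carbon. In the cyclohexyl nitrile oxide, C7 bears the cyclohexyl ring and N3 stands between C7 and O1. Two bonds form, C4-C7 and C2-O1, and C4-C2 becomes single. C7-N3 is drawn as a triple bond in the reactant and as a double bond in the product, whose ring holds C2, C4, C7, N3 and O1.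

The forecaster was shown the structures, the bonds that change, the method and what was asked, but no number. The forecaster argued that the imine nitrogen would do little to the reacting pi system, lacking conjugation with the double bond. The arylidene end of the substrate should act as a spectator. The forecaster assumed that contact between these fairly large partners would lower the barrier somewhat. The forecaster reasoned that the high energy of the dipole and a strongly exothermic ring formation should hold the barrier down, and it expected a real positive barrier from the isolated molecules. The forecaster expected C4-C7 to be the shorter of the two forming bonds at the transition state, since the terminal methylene should gain more from orbital overlap. It expected C2-O1 to be the longer, since C2 should be more hindered and oxygen's contribution to the relevant orbital should be smaller.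

OrbMol v2 (a neural network potential) produced the energies and geometries. The potential was built to copy ωB97M-V/def2-TZVPD. Geometries and energies both carry a correction from a small network taught on like steps at the potential's target DFT level. Gas-phase electronic energy is meant, measured from the separate molecules. The height of this step comes out as a barrier of 11.3 kcal/mol. The blind guess of 11.0 kcal/mol for the barrier came out 0.3 kcal/mol too low. Across the whole step the calculation finds an energy of reaction of -51.9 kcal/mol, between the isolated, relaxed molecules of the two sides. The barrier rests on a single initial conformer.

Next comes the electronic picture of the saddle point. Wiberg bond orders and charges are those of GFN2-xTB. The two forming bonds show a bond order of 0.27 for C4-C7 at the transition state and a bond order of 0.19 for C2-O1. Within the alkene and the dipole, the same structure has a bond order of 1.69 for C4-C2, a bond order of 2.11 for C7-N3 and a bond order of 1.36 for N3-O1. Charge moves between the partners as well: the substrate has given up electron density at the saddle point, and the cyclohexyl nitrile oxide has taken up electron density at the transition state.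

The new ring in the product has C4-C7 at 1.50 Å at the product end and a C2-O1 distance of 1.44 Å in the path's last minimum. Beside these stand the distances of the saddle point. The carbon-carbon side shows C4-C7 at 2.15 Å at the saddle point. The forecast of 2.25 Å for C4-C7 was 0.10 Å too long. On the oxygen side the optimised structure has C2-O1 measuring 2.30 Å at the saddle. The forecast of 2.40 Å for C2-O1 lay 0.10 Å too long.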